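What can I read off this ring, atom by atom, and which bonds change in it?

Start with what is drawn, `C[C:2]1=[CH:5][CH2:9][C:3](c2cccc(F)c2)=[CH:7][CH2:10]1>>C[c:2]1[cH:5][cH:9][c:3](-c2cccc(F)c2)[cH:7][cH:10]1.[H][H]`: a methyl group sits on C2, a fluorophenyl group with its fluorine meta to the point of attachment sits on C3, and each of these two carbons stands right next to a methylene carbon, C2 next to C10 and C3 next to C9. As drawn, from left to right, this step is a loss of dihydrogen from a cyclohexa-1,4-diene to an arene. The ring of the reactant has six carbons and two double bonds, C5-C2 and C7-C3. C5 and C7 each carry one hydrogen, and C9 and C10 each carry two. Walk round the ring from C9 and you meet C5, C2, C10, C7 and C3, and then C9 again. C9 and C10 stand opposite each other, with two ring atoms between them on each side. C9 has C5 and C3 as neighbours; C10 has C7 and C2.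

One hydrogen of each methylene carbon leaves: H9 from C9 and H10 from C10. The H9-C9 bond breaks, the C10-H10 bond breaks, and the new H9-H10 bond forms in the same step. That makes two bonds that break and one that forms. The methyl group, the fluorophenyl group and its fluorine stand on no bond that changes. The ring keeps its six carbons, and four of its bonds, C9-C5, C9-C3, C2-C10 and C10-C7, gain double-bond character. C5-C2 and C7-C3 stop being isolated double bonds. What is new in the product `C[c:2]1[cH:5][cH:9][c:3](-c2cccc(F)c2)[cH:7][cH:10]1` is the arene ring, in which C9 and C10 each bear one hydrogen. Beside it stands `[H][H]`, made of H9 and H10.

In this class one molecule passes through the saddle point; level, geometries and harmonic frequencies: B3LYP-D3(BJ)/def2-SVP; an ideal gas, 298.15 K, 1 atm; barriers count from the reactant at its lowest located minimum. From electronic to Gibbs free energy a barrier adds three changes: zero-point energy, thermal enthalpy, and entropy times minus the temperature. This reaction's barrier: 46.5 kcal/mol in electronic energy, 42.4 kcal/mol in free energy; the correction is -4.1 kcal/mol. Over 74 counted reactions of the class: a median of -4.0 kcal/mol, -4.3 kcal/mol to -3.5 kcal/mol for four in five; here it lies inside that range. What to try on a further reaction of the class: take off 4.0 kcal/mol, allow a margin of 0.5 kcal/mol; at least four cases in five stayed inside that. Here: 42.5 kcal/mol with the median correction, 42.4 kcal/mol by the calculation: 0.1 kcal/mol apart, inside the margin.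

How often such an estimate holds was counted on some computed cases of the class; for further cases it may hold less often.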